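What has to happen to get across `C[C@:1]1(C2CCC2)[CH2:8][CH:7]=[N:5]1>>C/[C:1](C1CCC1)=[N:5]/[CH:7]=[CH2:8]`, and how far does the barrier differ from one level of theory to another?

Begin with the bonds. C8-C1 has to break, and no new bond forms between atoms that were apart. In the drawing, N5-C1 rises to a double bond, C8-C7 rises to a double bond, and C7-N5 drops to a single bond. The reactant is a four-membered ring holding one nitrogen atom. Its C1 carries a methyl group and a cyclobutyl group, and both stay on that carbon in the product. The product is an open chain with a methylene end at C8. The step drawn here, read from left to right, is a four-electron ring opening of a 1-azetine.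

The saddle point and the minima on both sides were optimised at B3LYP-D3(BJ)/def2-SVP, and every other level here is a single point on those structures. That leaves three questions for you to hold in mind. How high is the barrier at each level? What is the reaction energy at each level? And how far does each barrier stand from the value at the geometry's own level?

The setting, unless another is named: electronic energy, B3LYP-D3(BJ)/def2-SVP, the gas phase, with a barrier measured from the reactant at its lowest located minimum. Take the barriers first, starting where the structures were found: the calculation starts from a barrier of 33.5 kcal/mol at B3LYP-D3(BJ)/def2-SVP in the gas phase, in electronic energy, above the reactant at its lowest located minimum. Keeping that name and changing the basis set brings a barrier of 34.0 kcal/mol at B3LYP-D3(BJ)/6-31G(d)//B3LYP-D3(BJ)/def2-SVP in the gas phase, in electronic energy, above the reactant at its lowest located minimum. The next single point yields a barrier of 36.7 kcal/mol at M06-2X/6-311+G(d,p)//B3LYP-D3(BJ)/def2-SVP in the gas phase, in electronic energy, above the reactant at its lowest located minimum. The remaining one yields a barrier of 37.9 kcal/mol at ωB97X-D/6-311+G(d,p)//B3LYP-D3(BJ)/def2-SVP in the gas phase, in electronic energy, above the reactant at its lowest located minimum.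

Now the reaction energies, in the same order, read from left to right across the step. The list opens with a -7.1 kcal/mol reaction energy at B3LYP-D3(BJ)/def2-SVP in the gas phase, in electronic energy, between the reactant and the product, each at its lowest located minimum. Second comes a -6.2 kcal/mol reaction energy at B3LYP-D3(BJ)/6-31G(d)//B3LYP-D3(BJ)/def2-SVP in the gas phase, in electronic energy, between the reactant and the product, each at its lowest located minimum. Third stands a -3.3 kcal/mol reaction energy at M06-2X/6-311+G(d,p)//B3LYP-D3(BJ)/def2-SVP in the gas phase, in electronic energy, between the reactant and the product, each at its lowest located minimum. Closing the list is a -2.6 kcal/mol reaction energy at ωB97X-D/6-311+G(d,p)//B3LYP-D3(BJ)/def2-SVP in the gas phase, in electronic energy, between the reactant and the product, each at its lowest located minimum.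

Finally, set each barrier against the geometry's own level. For the change of basis set, going from B3LYP-D3(BJ)/def2-SVP to B3LYP-D3(BJ)/6-31G(d)//B3LYP-D3(BJ)/def2-SVP, in electronic energy in the gas phase, moves the barrier, counted from the reactant at its lowest located minimum, by 0.5 kcal/mol: the two values count as about the same. For the next single point, going from B3LYP-D3(BJ)/def2-SVP to M06-2X/6-311+G(d,p)//B3LYP-D3(BJ)/def2-SVP, in electronic energy in the gas phase, raises the barrier, counted from the reactant at its lowest located minimum, by 3.2 kcal/mol. For the remaining one, going from B3LYP-D3(BJ)/def2-SVP to ωB97X-D/6-311+G(d,p)//B3LYP-D3(BJ)/def2-SVP, in electronic energy in the gas phase, raises the barrier, counted from the reactant at its lowest located minimum, by 4.4 kcal/mol.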